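We have on the board a guanidine-like chain, `C#[C:1]/[N:7]=[C:2](/N)[NH:3]C>>C#[C:1][NH:3]C.N[C:2]#[N:7]`. As drawn, an ethynyl group sits on the imine nitrogen, and the central carbon also carries an amino group and a methylamino group. The products drawn are an ethynyl methyl amine and cyanamide. N3-C1 forms, N7-C1 breaks and N3-C2 breaks, and the reacting atoms close a ring of four atoms at the transition state. For the far side of the path, at the product end of the path the product molecules lie side by side in one complex.

Atom by atom, the IAO charge, at B3LYP-D3(BJ)/def2-SVP, in e at the reactant end of the path, then at the transition state, then at the product end: C1 0.06, 0.05, 0.04; N7 -0.39, -0.44, -0.32; C2 0.38, 0.25, 0.20; N3 -0.32, -0.14, -0.33. N3 is the nitrogen of the methylamino group, with a methyl carbon and a hydrogen on it, and N3 is more positive at the transition state than at either end of the path: by 0.18 e than at the reactant end, by 0.19 e than at the product end. C2 is the central carbon that keeps its amino group and ends up as the nitrile carbon of cyanamide, and the largest shift toward negative charge among the labelled atoms on the way to the transition state is C2's: 0.13 e.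

Again reactant end, transition state, product end of the path: the Wiberg orders (IAO basis, at B3LYP-D3(BJ)/def2-SVP) of the bonds that change: N3-C1 0.01, 0.92, 1.16; N7-C1 1.26, 0.34, 0.00; N3-C2 1.21, 0.66, 0.00; C2-N7 1.47, 2.09, 2.75. The ethynyl carbon C1 changes hands from one nitrogen to the other, and of the bonds that form or break, N3-C1, which forms, has come furthest at the transition state, 79% of its change in bond order, and N3-C2, which breaks, least, 46%. A synchronicity of 1 would mean that the bonds that form or break (N3-C1, N7-C1 and N3-C2) have all gone through the same share of their change in bond order at the transition state; it is 0.85, and the bonds that only change their order are not counted in it. Reactant end of the path, transition state, product end: in that order, the sum of the Wiberg orders of the changing bonds that end at one atom: N3 (N3-C1 and N3-C2): 1.22, 1.58, 1.16, the transition state's the highest of the three; C2 (N3-C2 and C2-N7): 2.68, 2.75, 2.75, all three within 0.10 of each other. Of every 100 labelled nitrogen and oxygen atoms, in the steps computed for this set as this one was, that have two or more changing bonds and are more positive at the transition state than at either end of the path, the sum of these bonds' orders is highest at the transition state, by 0.10 or more against both ends, in 97, neither highest nor lowest by that much in 2, and lowest in 1; N3 is one of the 97 with the highest sum at the transition state. For this passage of the ethynyl group through the ring of four atoms, the calculation gives a barrier of 87.3 kcal/mol in electronic energy above the minimum at the reactant end of the path at ωB97M-V/def2-TZVP//B3LYP-D3(BJ)/def2-SVP in the gas phase.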